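The structures of `CC/[CH:1]=[N+:3](/C)[O-:8].C/[CH:5]=[CH:2]/C>>CC[C@H:1]1[N:3](C)[O:8][C@@H:2](C)[C@@H:5]1C` place an ethyl group on C1 and a methyl group on N3, which also carries O8. N3 bears the formal positive charge and O8 the formal negative one. On the other partner, C5 and C2 each bear one methyl group, and the two groups stand trans across the double bond.

As drawn, from left to right, this step is a 1,3-dipolar cycloaddition of a nitrone to an alkene.

Two bonds form, C1-C5 and O8-C2, and they close a five-membered ring of C1, N3, O8, C2 and C5. C1-N3 drops to a single bond, and C5-C2 drops to a single bond.

From these structures alone, the forecaster reasoned that neither partner was electronically tuned by a conjugating or strongly withdrawing group. The forecaster expected the alkyl groups at the forming bonds to push the barrier up a little. The forecaster argued that the alkene methyl groups should also raise its occupied orbital energy and help the interaction with the electrophilic carbon of the nitrone. It reasoned that these effects would roughly cancel. For the reaction energy, the forecaster reasoned that trading two pi bonds for two sigma bonds would release energy, and it thought that the ring and its three adjacent stereocentres would give part of that back.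

As the convention from here on, unless something else is named, barriers are counted from the separated molecules and given in electronic energy, in the gas phase, at ωB97M-V/def2-TZVP//B3LYP-D3(BJ)/def2-SVP. The calculation places the saddle point at a barrier of 16.5 kcal/mol above the separated molecules, in electronic energy at ωB97M-V/def2-TZVP//B3LYP-D3(BJ)/def2-SVP in the gas phase. The blind forecast of 18.0 kcal/mol for the barrier in electronic energy above the separated molecules at ωB97M-V/def2-TZVP//B3LYP-D3(BJ)/def2-SVP in the gas phase turned out 1.5 kcal/mol too high, which counts as a hit.

The kind of energy comes next, beginning with the vibrational zero point, which brings a barrier of 18.0 kcal/mol above the separated molecules, in electronic energy with zero-point energy at ωB97M-V/def2-TZVP//B3LYP-D3(BJ)/def2-SVP in the gas phase. The enthalpy of activation is the enthalpy of the transition state minus that of its starting point, with zero-point and thermal energy added to the electronic energy of each. On that scale the step shows a barrier of 17.3 kcal/mol above the separated molecules, in enthalpy at ωB97M-V/def2-TZVP//B3LYP-D3(BJ)/def2-SVP in the gas phase. The harmonic free energy comes to a barrier of 30.6 kcal/mol above the separated molecules, in free energy (harmonic, 1 atm) at ωB97M-V/def2-TZVP//B3LYP-D3(BJ)/def2-SVP in the gas phase. Treating the low modes after Grimme gives a barrier of 30.9 kcal/mol above the separated molecules, in free energy (low modes after Grimme, 1 atm) at ωB97M-V/def2-TZVP//B3LYP-D3(BJ)/def2-SVP in the gas phase. A change of standard state leaves the harmonic treatment at a barrier of 28.7 kcal/mol above the separated molecules, in free energy (harmonic, 1 M) at ωB97M-V/def2-TZVP//B3LYP-D3(BJ)/def2-SVP in the gas phase. The low modes after Grimme, in that same standard state, yield a barrier of 29.0 kcal/mol above the separated molecules, in free energy (low modes after Grimme, 1 M) at ωB97M-V/def2-TZVP//B3LYP-D3(BJ)/def2-SVP in the gas phase.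

The count can also begin elsewhere. From that other start the calculation finds a barrier of 21.2 kcal/mol above the complex of the two partners, in electronic energy at ωB97M-V/def2-TZVP//B3LYP-D3(BJ)/def2-SVP in the gas phase. The harmonic free energy from the same complex amounts to a barrier of 25.2 kcal/mol above the complex of the two partners, in free energy (harmonic, 1 atm) at ωB97M-V/def2-TZVP//B3LYP-D3(BJ)/def2-SVP in the gas phase.

What remains is where the step leads. The step has a reaction energy of -28.3 kcal/mol between the minima at the two ends of the path, in electronic energy at ωB97M-V/def2-TZVP//B3LYP-D3(BJ)/def2-SVP in the gas phase. The same path carries a reaction energy of -22.5 kcal/mol between the minima at the two ends of the path, in electronic energy at B3LYP-D3(BJ)/def2-SVP in the gas phase. The two sides have a reaction energy of -33.0 kcal/mol between the separate, relaxed molecules of the two sides, in electronic energy at ωB97M-V/def2-TZVP//B3LYP-D3(BJ)/def2-SVP in the gas phase. The blind forecast of -30.0 kcal/mol for the reaction energy in electronic energy between the separate, relaxed molecules of the two sides at ωB97M-V/def2-TZVP//B3LYP-D3(BJ)/def2-SVP in the gas phase turned out 3.0 kcal/mol too high.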